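The bonds that have to be made and broken in `CC(=O)[N:9]=[S@:2](c1cccnc1)[CH2:6][C:8](C)=[CH2:4]>>CC(=O)[N:9]([CH2:4][C:8](C)=[CH2:6])[S:2]c1cccnc1` are C4-N9, which forms, and C6-S2, which breaks. The step drawn here, read from left to right, is a [2,3] rearrangement of an allyl sulfilimine to an N-allyl sulfenamide. In the reactant, S2 is drawn with a defined configuration and carries three groups: the methylene carbon C6, N9 through a double bond, and a pyridine ring, joined through a ring carbon that is separated from the ring nitrogen by one further carbon. N9 has two neighbours, S2 and the carbonyl carbon of an acetyl group. From C6 the chain passes to C8, a carbon that carries a methyl group and a double bond to the terminal methylene carbon C4. The atoms N9, S2, C6, C8 and C4 form a chain of five, with N9 and C4 at its two ends. Along this chain, C8-C6 rises to a double bond and C4-C8 drops to a single bond. The link between sulfur and nitrogen is drawn double in the reactant and single in the product. New in the product is a nitrogen with three neighbours: the acetyl carbonyl carbon, the methylene carbon C4 and S2. S2 now bears only N9 and the pyridine ring, and its drawing marks no configuration, while C6 has become the terminal methylene carbon of the alkene. Gas phase, electronic energies, barriers from the reactant at its lowest located minimum; the geometries come from B3LYP-D3(BJ)/def2-SVP. This step's barrier is 10.1 kcal/mol at B3LYP-D3(BJ)/def2-SVP and 22.1 kcal/mol at ωB97M-V/def2-TZVP: it moves by +12.0 kcal/mol. In its class 70 steps are computed alike, median move +10.6 kcal/mol; the middle eight tenths reach from +9.0 kcal/mol to +12.0 kcal/mol: this step lies at the upper edge of that span. The barrier at ωB97M-V/def2-TZVP of a next step computed alike is estimated by its barrier at B3LYP-D3(BJ)/def2-SVP with the class's median added, give or take 1.6 kcal/mol: it held in eight of ten or more of these steps. The bare distance between this step's two barriers is 12.0 kcal/mol; once the median is added the distance is 1.4 kcal/mol (the sum: 20.7 kcal/mol): within the allowance. This step is itself among the 70 steps counted.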